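Bonds to make and break in `CS[C:4](=[S:1])[O:6][c:5]1cccc(OC(C)C)c1>>CS[C:4]([S:1][c:5]1cccc(OC(C)C)c1)=[O:6]`: C5-S1 has to form and C5-O6 has to break. The step drawn here, read from left to right, is a 1,3 shift of an aryl group from oxygen to sulfur in O-aryl thiono compounds.

Starting with the reactant, `CS[C:4](=[S:1])[O:6][c:5]1cccc(OC(C)C)c1`, a dithiocarbonate: C4 has three neighbours, with S1 joined by a double bond, O6 by a single bond, and the sulfur of a methylthio group by a single bond. S1 is terminal, bonded to C4 alone. O6 is the bridge, with one single bond to C4 and one to the ring carbon C5. C5 belongs to a six-membered benzene ring and carries no hydrogen. The ring has one other substituent, an isopropoxy group attached through its oxygen, and it stands meta to C5, with a single ring carbon between the two substituted positions. The four remaining ring carbons each bear a hydrogen. The atoms S1, C4 and O6 make up the chain that links the two sulfur and oxygen ends of the shift, and C5 is the aryl carbon that changes partner.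

In the product, `CS[C:4](=[O:6])[S:1][c:5]1cccc(OC(C)C)c1`, the new C5-S1 bond makes S1 the bridge between C4 and the ring. O6 is now terminal: O6-C4 rises to a double bond and C4-S1 drops to a single bond, which leaves C4 as a carbonyl carbon with two sulfur neighbours. Both structures are neutral, with no formal charges drawn.

Geometries from B3LYP-D3(BJ)/def2-SVP; on them electronic energies in the gas phase, barriers from the reactant at its lowest located minimum. Between B3LYP/def2-SVP and B3LYP-D3(BJ)/def2-SVP this step's barrier moves by +0.2 kcal/mol: from 41.3 kcal/mol to 41.5 kcal/mol. The median move among 253 steps of its class computed alike is -0.2 kcal/mol; eight of ten moves range from -0.5 kcal/mol to +0.3 kcal/mol: this step lies inside that span. A small median move, -0.2 kcal/mol: the allowance is what to mind; for a next step computed alike, put the B3LYP-D3(BJ)/def2-SVP barrier at the B3LYP/def2-SVP barrier plus the class's median, allowance 0.5 kcal/mol: among the steps counted the allowance covered eight of ten or more. Before anything is added, this step's two barriers stand 0.2 kcal/mol apart; with the median added the sum reads 41.1 kcal/mol and misses by 0.4 kcal/mol: within the allowance; for this one step adding the median widens the miss. The 253 steps counted include this step.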